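At the reactant end two molecules lie side by side with every bond still as drawn: `CC[C:5]1([CH3:1])N[CH:3]1O` and `C[C:4]#[CH:9]`. The ring compound is a three-membered ring of C5, C3 and a nitrogen. C5 carries an ethyl group and the methyl group whose carbon is C1, and H1 is one of the hydrogens on C1. C3 carries the hydroxyl group. The alkyne has a methyl group on C4 and a hydrogen on its terminal carbon C9.

The product is the open chain `CC[C:5](N[CH:3](O)[C:4](C)=[CH2:9])=[CH2:1]`. Reading one structure against the other gives the list of changes. C9-H1 forms and C3-C4 forms. C1-H1 breaks and C3-C5 breaks, so the small ring opens while the nitrogen keeps both of its carbon neighbours. C5-C1 rises to a double bond. C4-C9, a triple bond in the alkyne, is a double bond in the product. The atoms C1, H1, C9, C4, C3 and C5 close a ring of six atoms at the transition state.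

What remains open? Does all of this happen in a single passage over one summit, or with a halt on the way? Where on the path does the summit stand, and how high is it? How do the hydrogen transfer and the carbon-carbon bond changes compare at the summit?

The passage comes up as the opening question, and the calculation finds that the path runs in one stage.

Two conventions are needed to follow the path. For the energies, what follows is electronic energy at B3LYP-D3(BJ)/def2-SVP in the gas phase wherever nothing else is named, with each barrier counted from the complex of the two partners. For the bonds, the bond orders are of Wiberg's kind, in the IAO basis.

Now to a point on the way up, where the thing to look at is the place of H1 between C1 and C9, and the distance that separates C3 from C4. 24% into the stretch of the path in which the bonds change, the electronic energy at B3LYP-D3(BJ)/def2-SVP in the gas phase stands at 51.9 kcal/mol above the complex of the two partners; C9-H1 is 1.62 Å long (bond order 0.16), C3-C4 is 2.42 Å long (0.10), C1-H1 is 1.14 Å long (0.78), C3-C5 is 1.72 Å long (0.78).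

The next matter is the position of the summit. In the computed path the transition state comes at 40% of the stretch of the path in which the bonds change, and judged by how far the bond changes have come, the transition state is central.

How high is it? The path's own top corresponds to a barrier in electronic energy above the complex of the two partners at B3LYP-D3(BJ)/def2-SVP in the gas phase that comes to 64.5 kcal/mol. A single-point energy on the same geometry yields a barrier in electronic energy above the complex of the two partners at ωB97M-V/def2-TZVP//B3LYP-D3(BJ)/def2-SVP in the gas phase that comes to 73.6 kcal/mol.

How do the bonds stand relative to one another at the saddle point? For the two bonds to the moving hydrogen, C1-H1 and C9-H1 are about equally far along at the transition state. Set against the new carbon-carbon bond, at the transition state, C3-C4 is less advanced than C9-H1, and at the transition state, C1-H1 is further along than C3-C4. Set against the ring bond that opens, at the transition state, C3-C5 is less advanced than C9-H1.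

What is left to inspect is the product end. There the eye goes to the gap between C3 and C5, where the small ring used to close, to the new contact of C3 with C4, and to H1 in its new place on C9. 98% into the stretch of the path in which the bonds change, the electronic energy at B3LYP-D3(BJ)/def2-SVP in the gas phase stands at 16.9 kcal/mol above the complex of the two partners; C9-H1 is 1.08 Å long (bond order 0.93), C3-C4 is 1.94 Å long (0.85), C1-H1 is 2.07 Å long (0.02), C3-C5 is 2.19 Å long (0.04).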